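Start with what hangs on the reacting carbons in `F/[CH:6]=[CH:9]/[CH:4]=[CH2:5].CO/[CH:1]=[CH:3]/C=O>>CO[C@H:1]1[CH2:5][CH:4]=[CH:9][C@@H:6](F)[C@@H:3]1C=O`: a fluorine on C6, a methoxy group on C1, a formyl group on C3, and plain hydrogens on C5. The step drawn here, read from left to right, is a Diels-Alder reaction. The left side holds two molecules. The diene `[CH2:5]=[CH:4]/[CH:9]=[CH:6]/F` is a chain of four carbons, with C5 as its methylene end, C6 as its fluorine-bearing end, and C4 and C9 as its two inner carbons. The dienophile `CO/[CH:1]=[CH:3]/C=O` is a two-carbon alkene, C1-C3, with a substituent on each carbon; the carbon of the formyl group lies outside the reacting atoms. The right side holds one molecule, `CO[C@H:1]1[CH2:5][CH:4]=[CH:9][C@@H:6](F)[C@@H:3]1C=O`, a cyclohexene with a ring of six carbons. Two new carbon-carbon bonds appear there: C5-C1 forms, and C6-C3 forms. C5-C4 drops to a single bond. C9-C6 drops to a single bond. C1-C3 drops to a single bond. C4-C9, drawn single in the diene, rises to a double bond, the one double bond of the ring. C3 now stands between C1 and C6, and the product is drawn with a defined configuration at C1, C3 and C6. All energies are electronic energies in the gas phase; reaction energies are differences between the separate, relaxed molecules of the two sides; both levels are run on one set of geometries, from B3LYP-D3(BJ)/def2-SVP. For this step the calculation gives a reaction energy of -26.9 kcal/mol at B3LYP/def2-SVP and of -34.7 kcal/mol at B3LYP-D3(BJ)/def2-SVP; that is a shift of -7.8 kcal/mol. In this class, with 4,069 steps counted, the shift has a median of -9.3 kcal/mol, eight of ten from -11.3 kcal/mol to -7.7 kcal/mol; among those counted, this step lies inside that span. As to a further step of the class, the class's rule gives its reaction energy at B3LYP-D3(BJ)/def2-SVP as the one at B3LYP/def2-SVP less 9.3 kcal/mol, allowing 2.0 kcal/mol, that span's farthest reach from its median; such a margin covers the move from one level to the other and says nothing of the error left at the second. Applied to this step, the rule turns -26.9 kcal/mol into -36.2 kcal/mol (less 9.3 kcal/mol), where B3LYP-D3(BJ)/def2-SVP gives -34.7 kcal/mol; the difference, 1.5 kcal/mol, is inside the margin.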